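The reaction as drawn is `c1ccc2c(cc(C(=O)N(c3ncc(C#N)c[c:2]3)C[CH:3]=[CH2:1])o2)c1>>n1c2[c:2]([CH2:1][CH:3]CN2C(c2oc3c(c2)cccc3)=O)cc(C#N)c1`. C2 is a carbon of a pyridine ring and carries the open valence. One neighbour of C2 in that ring bears an amide nitrogen. The other neighbour bears one hydrogen and sits next to the ring carbon with the cyano group. The amide nitrogen holds two further groups: a benzofuran carbonyl group and an allyl group. In the allyl group, a methylene links the nitrogen to C3, and C3 is double-bonded to the terminal carbon C1.

The drawing shows an attack of an aryl radical on an allyl group that closes a six-membered ring.

Which bonds change between the two drawings? C1-C2 forms, and C1-C3 turns into a single bond. In the product C1 is a methylene bonded to C2 and to C3, and the open valence sits on C3. The amide nitrogen, the carbonyl group and the cyano group stay as drawn.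

How far apart are C1 and C2 at the transition state, and how long is C1-C3 there, set beside the reactant? The reactant has C1-C3 measuring 1.32 Å at the reactant end of the path. The forming bond appears as C1-C2 at 2.32 Å at the saddle point, next to C1-C3 at 1.34 Å at the transition state. With the ring closed, the two bonds stand as C1-C2 at 1.50 Å at the product end and C1-C3 at 1.49 Å at the product end of the path.

How high is the climb to the transition state? For the energies, the zero is the reactant-side minimum, in gas-phase electronic energy. Behind both energies and geometries stands OrbMol v2, a neural network potential. The computation gives a barrier of 5.0 kcal/mol. The path started from one initial conformer.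

And how does the product side compare with the reactant side in energy? The ring closure comes with a reaction energy of -40.2 kcal/mol, from start to end of the path. The potential imitates ωB97M-V/def2-TZVPD.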